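Let us put the reactant on the board, `C=[C:1](C)[CH:9](C)[N:7]=[O:5]`, and look at what sits around the reacting atoms. C9 is a saturated carbon that carries a methyl group, a hydrogen, the nitroso nitrogen N7 and the alkenyl carbon C1. C1 itself bears a methyl group and a double bond to a terminal methylene carbon. N7 is doubly bonded to O5. Beside it we draw the product, `C=[C:1](C)/[N+:7]([O-:5])=[CH:9]/C`. There C1 is attached to N7, which has a formal positive charge, O5 has a formal negative charge, and C9 is doubly bonded to N7.

Setting the two drawings side by side, we read off the changes. C1-N7 forms. C9-C1 breaks. C9-N7 rises to a double bond, and N7-O5 drops to a single bond. The three atoms C1, C9 and N7 make up a ring of three at the transition state, so this is a shift of the alkenyl group between neighbouring atoms.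

What would one expect from the structures alone? The forecaster pictured C1 bridging C9 and N7, partly bonded to both. It reasoned that a carbon-carbon sigma bond must be given up while the new carbon-nitrogen bond should compensate only in part, so the barrier should be high. The forecaster thought that the two methyl groups would stabilise developing positive character at the bridged carbons, and that this should keep the barrier from being higher still. For the geometry, the forecaster argued that the two partial bonds should be close to symmetric, and that the carbon-nitrogen contact should be slightly the shorter of the two. It reasoned that the new pi bond between C9 and N7 could develop only once C9 was substantially freed, so it expected the breaking bond to be further along than the forming one.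

Now the transition state itself. The calculation gives lengths of 1.73 Å for C1-N7 and 1.94 Å for C9-C1 at the transition state. On the forming contact: the forecast of 2.00 Å for C1-N7 was 0.27 Å too long. On the breaking contact: the forecast of 2.05 Å for C9-C1 was 0.11 Å too long, which counts as a hit.

How far has each bond changed in that picture? A word on definitions: the bond orders are of Wiberg's kind, in the IAO basis and the charges are IAO charges, at B3LYP-D3(BJ)/def2-SVP on the data set's geometries. The calculation gives C1-N7 with a bond order of 0.56 at the transition state and C9-C1 with a bond order of 0.44. In shares of the whole change, C1-N7 has made 57% of its change in bond order, and C9-C1 has made 54% of its change in bond order. On the two changing bonds: the blind forecast that C9-C1 would be further along than C1-N7 at the transition state does not hold: at the transition state, C1-N7 and C9-C1 are about equally far along. The calculation also gives a synchronicity of 0.98 at the transition state, and the saddle point is central. What about the two bonds that only change their order? For these the calculation gives C9-N7 with a bond order of 1.25 at the transition state and N7-O5 with a bond order of 1.40. And does positive charge collect on the ring atoms? The calculation finds 0.12 e on C1, 0.03 e on C9 and 0.09 e on N7.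

Only now do we ask how high the saddle point lies. Our convention: unless something else is named, an energy here is an electronic energy at B3LYP-D3/TZVP in the gas phase, and a barrier is counted from the reactant as the data set optimised it on its own. The saddle point and the energies, at B3LYP-D3/TZVP, come from the RGD1 data set, which assigned the saddle point to this reaction with a trained classifier and reports no path followed from it at a DFT level; ours, on the data set's geometries, are the bond orders and charges, at B3LYP-D3(BJ)/def2-SVP. The calculation gives a 43.3 kcal/mol barrier in electronic energy at B3LYP-D3/TZVP in the gas phase (above the reactant as the data set optimised it on its own). On the height: the blind forecast of 42.0 kcal/mol for the barrier in electronic energy at B3LYP-D3/TZVP in the gas phase (above the reactant as the data set optimised it on its own) was 1.3 kcal/mol too low, which counts as a hit. Comparing the two sides, the calculation gives a -8.2 kcal/mol reaction energy in electronic energy at B3LYP-D3/TZVP in the gas phase (between the molecules of the two sides, each as the data set optimised it on its own). For the way back the calculation gives a 51.6 kcal/mol reverse barrier in electronic energy at B3LYP-D3/TZVP in the gas phase (above the product as the data set optimised it on its own).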